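Start at the reactant end of the path, where no bond has started to change and the molecule is still one intact tetrazole with two substituents on its ring. The step runs: `COc1cccc(-[c:8]2[n:7][n:9][n:3](C)[n:4]2)c1>>COc1cccc([C:8]#[N+:4][N-:3]C)c1.[N:7]#[N:9]`. The step drawn here, read from left to right, is a loss of dinitrogen from a 2,5-disubstituted tetrazole to a nitrile imine.

Walk round the tetrazole ring. It has five atoms, one carbon and four nitrogens. Going round from C8, the sequence is N7, N9, N3, N4, and N4 is bonded back to C8. C8 carries the aryl group, a phenyl ring with a methoxy group in the meta position relative to C8. N3 carries the methyl group. N7, N9 and N4 carry no substituent. C8 and N3 are the two substituted ring atoms: one way round the ring N4 lies between them, the other way round N7 and N9 lie between them.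

Now the bonds. Two ring bonds break, C8-N7 and N3-N9. Each of these is what ties one atom of the pair N7, N9 to the remainder of the ring. With both gone, that pair leaves as a separate molecule, dinitrogen. No bond forms between atoms that are unbonded in the reactant. Two bonds that exist on the left are drawn as triple bonds on the right: N7-N9 in dinitrogen, and C8-N4 in the open-chain product.

Keep a ledger of neighbours, atom by atom. C8 starts with the aryl carbon, N7 and N4, and ends with the aryl carbon and N4. N3 starts with the methyl carbon, N9 and N4, and ends with the methyl carbon and N4. N4 has C8 and N3 as neighbours on both sides of the arrow. N7 starts with C8 and N9, and ends with N9 alone. N9 starts with N7 and N3, and ends with N7 alone.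

The open-chain product reads, from the aryl end: aryl group, C8, N4, N3, methyl group. It is drawn with a formal positive charge on N4 and a formal negative charge on N3. The tetrazole and dinitrogen are drawn with no formal charges. The aryl group stays on C8 and the methyl group stays on N3 on both sides of the arrow.

How far a bond has come means the share that it has made of its change in Wiberg bond order between the path's two ends; energies are electronic, at B3LYP-D3(BJ)/def2-SVP, in the gas phase, counted from the minimum at the reactant end of the path. This step's barrier is 44.1 kcal/mol and its reaction energy +25.6 kcal/mol. The saddle point has C8-N7 at 1.83 Å (bond order 0.50) and N3-N9 at 2.14 Å (bond order 0.34). At the saddle point the two breaking bonds have come 69% of their way on the mean; its class, 256 steps computed alike, has a median of 68%, with eight of ten from 67% to 70%: this step lies at the upper edge of that span, within a point of its end. Of these steps the half with a reaction energy of +19.1 kcal/mol or under has its saddle points at a median of 68%, the other half at 68%: within a point of each other: in this class the two halves do not part; this step is of the more uphill half. Over 154 classes computed alike the classes' saddle points lie at a median of 26% in the most downhill third of the classes, by their median reaction energies (-108.0 kcal/mol to -35.0 kcal/mol), of 39% in the middle third and of 51% in the third at the uphill end (-10.0 kcal/mol to +38.3 kcal/mol); this step's class, at +19.1 kcal/mol, stands in the last third; for related steps textbooks know this direction, the more downhill the earlier the saddle point, as the Hammond postulate. On a next step of this step's class allow for 2 points to either side of the class's median: eight of ten or more of its steps lie within that.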